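At the reactant end of the path, before any bond has started to change, the molecule is the enol ester `CCC(=O)/C=C(/C)OC(=O)c1ccoc1`, and the whole step, with its reacting atoms labelled, is `CC[C:6](=[O:9])/[CH:2]=[C:4](/C)[O:1][C:7](=O)c1ccoc1>>CC/[C:6]([O:9][C:7](=O)c1ccoc1)=[CH:2]/[C:4](C)=[O:1]`. The step drawn here, read from left to right, is a 1,5-shift of an acyl group between the two oxygens of an enol ester of a 1,3-dicarbonyl compound.

Five of the labelled atoms make up a chain, O9, C6, C2, C4, O1, and the sixth, C7, hangs on its end at O1. In the reactant, O9 is a ketone oxygen, double-bonded to C6. C6 is joined by a single bond to C2, and C2 is double-bonded to C4. C4 is joined by a single bond to O1, and O1 by a single bond to C7, the carbonyl carbon of the acyl group. As for what the reacting atoms bear: C6 carries an ethyl group, C2 a single hydrogen, and C4 a methyl group. C7 carries its own carbonyl oxygen and a furan ring, a five-membered ring with one oxygen, attached through a ring carbon that is not bonded to the ring oxygen.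

The product is `CC/[C:6](=[CH:2]/[C:4](C)=[O:1])[O:9][C:7](=O)c1ccoc1`. On the way to it, O9-C7 forms and O1-C7 breaks, so one bond forms, one breaks, and the acyl group with its furan ring passes from O1 to O9. The chain changes with it: C6-C2 rises to a double bond, C2-C4 drops to a single bond, C4-O1 rises to a double bond, and O9-C6 drops to a single bond. Read along the chain in the product, O9 is singly bonded to C6, C6 doubly to C2, C2 singly to C4, and C4 doubly to O1. C6, with its ethyl group, is now the enol carbon that bears the ester oxygen, and C4, with its methyl group, is now a ketone carbon with O1 as its oxygen. The product is again an enol ester. In the reactant the acyl group stands on the oxygen at the methyl-bearing carbon, and in the product on the oxygen at the ethyl-bearing carbon. None of the bonds to the ethyl group, the methyl group or the furan ring is among those that change.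

At B3LYP-D3(BJ)/def2-SVP in the gas phase: electronic energies, counted from the minimum at the reactant end of the path; a bond's progress is the share made of its change in Wiberg bond order between the path's two ends. This step's barrier is 16.4 kcal/mol and its reaction energy +0.5 kcal/mol. The saddle point in numbers: O9-C7 1.74 Å (bond order 0.48) and O1-C7 1.73 Å (bond order 0.48). On the mean the two forming and breaking bonds have come 50% of their way at the saddle point; the 73 steps of its class computed alike show a median of 50%, eight of ten between 49% and 51%: this step lies at that median. These steps split at their median reaction energy, +0.3 kcal/mol: the half with the lower reaction energies has its saddle points at a median of 50%, the other half at 51%: within a point of each other: in this class the two halves do not part; this step is of the half with the higher reaction energies. Three classes, computed alike and ordered by their median reaction energies, each with that median and, behind it, the median of how far the bonds have come at its saddle points: 223 steps of the kind a 1,3-dipolar cycloaddition of a nitrone to an alkyne: -43.3 kcal/mol, 31%; 120 steps of the kind a propargyl Claisen-type [3,3]-sigmatropic rearrangement to an allene: -24.9 kcal/mol, 38%; this step's own class, 73 steps: +0.3 kcal/mol, 50%. In this step's class the bonds have come within one point of the class's median in eight of ten or more of the steps: so much to allow for on a next step of the class.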